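`NC(=O)[NH:9][CH:1]=O`

I start with what is drawn. C1 carries three things: a doubly bonded oxygen, the hydrogen H1 and the nitrogen N9. That makes C1 a formyl carbon. N9 carries the hydrogen H9 and sits between C1 and a second carbonyl carbon. That second carbon bears an amino group, so a carbamoyl group stands on N9. Two carbonyl groups flank N9, and the two hydrogens sit on neighbouring atoms. The reactant as drawn holds no ring. Here is the reaction: `NC(=O)[NH:9][CH:1]=O>>[H][H].NC(=O)[N:9]=[C:1]=O`.

I read the changes off. H1 leaves C1 and H9 leaves N9. C1-H1 breaks. N9-H9 breaks. H9-H1 forms. N9-C1 rises to a double bond, and C1 keeps its double bond to oxygen as drawn. The carbamoyl group keeps all its drawn bonds. At the transition state the reacting atoms form a ring of four atoms, in the order C1, H1, H9, N9.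

Now for what one would expect from these structures. The forecaster reasoned that no polar leaving group and no catalyst were there to help. The forecaster pictured a hydride-like hydrogen on carbon meeting a proton-like hydrogen on nitrogen. The forecaster argued that the C1-H1 and N9-H9 bonds would give back little until the new bond was nearly complete. The forecaster thought the carbamoyl group would help only modestly. The forecaster expected a costly barrier from all this.

The forecaster judged C1-H1 to be the weaker of the two bonds to hydrogen. It reasoned that H1 would have to travel farther. C1-H1 should therefore lengthen first, and N9-H9 should then come once the two hydrogens were in contact.

The forecaster assumed an uphill step, and it reasoned that the bond between the hydrogens must be largely made at the saddle. It reasoned that the transition state should therefore sit late. It reasoned that the two breakings and the formation would pass through a single saddle, so the path should run in one stage.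

I walk the path now, from the reactant end. I need my terms before any height. Unless something else is named, an energy here is an electronic energy at B3LYP-D3(BJ)/def2-SVP in the gas phase, and a barrier is counted from the minimum at the reactant end of the path. The bond orders are of Wiberg's kind, in the IAO basis and the charges are IAO charges.

Where does the transition state lie? The transition state comes at 42% of the stretch of the path in which the bonds change. I stop there and look around the ring of four atoms. H1 stands between C1 and H9, and H9 stands between H1 and N9. Those three contacts are what I read.

At 42% of the stretch of the path in which the bonds change the electronic energy at B3LYP-D3(BJ)/def2-SVP in the gas phase is 75.8 kcal/mol above the minimum at the reactant end of the path, with H9-H1 at 1.02 Å (bond order 0.34), C1-H1 at 1.51 Å (0.38), N9-H9 at 1.37 Å (0.35). The bond between the hydrogens is less far along at the saddle than the forecaster expected.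

So what does this saddle cost? The climb comes out as a 75.8 kcal/mol barrier in electronic energy above the minimum at the reactant end of the path at B3LYP-D3(BJ)/def2-SVP in the gas phase. Beside it stands a 78.7 kcal/mol barrier in electronic energy above the minimum at the reactant end of the path at ωB97M-V/def2-TZVP//B3LYP-D3(BJ)/def2-SVP in the gas phase. On the height, the blind forecast of 82.0 kcal/mol for the barrier in electronic energy above the minimum at the reactant end of the path at B3LYP-D3(BJ)/def2-SVP in the gas phase came out 6.2 kcal/mol too high.

Next I ask how this saddle sits between the two ends. The blind forecast that the transition state would be late does not hold: judged by how far the bond changes have come, the transition state is central.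

Now the order of the bonds. I take the three midpoints in turn. N9-H9 is half changed at 36% of the stretch of the path in which the bonds change, C1-H1 is half changed at 38% of that stretch, and H9-H1 is half changed at 51% of that stretch. The blind forecast that C1-H1 would change before N9-H9 along the path does not hold: along the path N9-H9 and C1-H1 change together.

And the new bond at the saddle, set against the two old ones? At the transition state, N9-H9 is further along than H9-H1. Then the other pair: at the transition state, H9-H1 is less advanced than C1-H1.

The shape of the whole stretch comes next: the blind forecast that the path would run in one stage holds: along the path the bonds change in one stage.

I make one more stop past the saddle. I keep my eye on the same three contacts, and I read the bond between the hydrogens first this time.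

At 72% of the stretch of the path in which the bonds change the electronic energy at B3LYP-D3(BJ)/def2-SVP in the gas phase is 57.7 kcal/mol above the minimum at the reactant end of the path, with H9-H1 at 0.79 Å (bond order 0.75), C1-H1 at 1.75 Å (0.09), N9-H9 at 1.68 Å (0.06). At 72% of that stretch the path is not yet at its end: the energy there lies 40.2 kcal/mol above the minimum at the product end of the path. Overall, the step carries a 17.5 kcal/mol reaction energy in electronic energy between the minima at the two ends of the path at B3LYP-D3(BJ)/def2-SVP in the gas phase.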